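`CC(C)(C)O[C:6]1=[C:2](C(F)(F)F)[CH2:9][S:5](=O)(=O)[CH2:7]1>>CC(C)(C)O[C:6]([C:2](C(F)(F)F)=[CH2:9])=[CH2:7].O=[S:5]=O`

`COC(=O)[C:6]1=[C:2](C(F)(F)F)[CH2:9][S:5](=O)(=O)[CH2:7]1>>COC(=O)[C:6]([C:2](C(F)(F)F)=[CH2:9])=[CH2:7].O=[S:5]=O`

One class holds both reactions shown: taken from left to right as drawn, either one is a cheletropic loss of sulfur dioxide from a 3-sulfolene to a diene.

Both left-hand sides are a single molecule built on the same five-membered ring, which holds one sulfur atom and four carbon atoms. In that ring, S5 carries two oxygen atoms and is bonded to the methylene carbons C9 and C7, a double bond joins C2 and C6, and a trifluoromethyl group stands on C2. Both right-hand sides are two separate molecules: sulfur dioxide, which holds S5 and its two oxygen atoms, and an open-chain diene with the carbon sequence C9, C2, C6, C7, in which C9 and C7 are methylene ends. In both reactions, C9-S5 and C7-S5 break. C9-C2 and C6-C7 each rises to a double bond, and C2-C6 drops to a single bond.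

The one group changed from one member to the other stands on C6. The tert-butoxy member has a tert-butoxy group there, bonded through its oxygen atom; the methoxycarbonyl member has a methoxycarbonyl group, bonded through its carbonyl carbon. On both sides of each reaction the group sits on C6, an atom whose own bonds change: C2-C6 and C6-C7 meet there. C6 has no bond to S5 on the left-hand side. It is bonded to C7, an end of C7-S5, and C2 stands between C6 and C9, an end of C9-S5.

Structures are not part of the comparison: reactants and products are the gas-phase ones in both media; only the medium changes; the reaction energies stay electronic and at B3LYP-D3(BJ)/def2-SVP; a difference of 1.0 kcal/mol or less is too close to call; above that, the lower reaction energy is the more negative or less positive one; for both members the reaction energy is taken between the separate, relaxed molecules of the two sides, right-hand side less left-hand side.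

The tert-butoxy member has a reaction energy of 8.7 kcal/mol in the gas phase, the methoxycarbonyl member one of 6.3 kcal/mol; the methoxycarbonyl member's reaction energy is the lower of the two, by 2.4 kcal/mol.

The tert-butoxy member's reaction energy in a conductor-like polarizable continuum model of toluene amounts to 10.7 kcal/mol, the methoxycarbonyl member's to 7.8 kcal/mol: a difference of 2.9 kcal/mol, and the methoxycarbonyl member lies lower.

On paper, the methoxycarbonyl member's reaction forwards and the tert-butoxy member's backwards add up to an exchange, whose energy is the methoxycarbonyl member's reaction energy less the tert-butoxy member's.

The step from the gas phase to the conductor-like model of toluene changes the reaction energy of the tert-butoxy member by +2.0 kcal/mol and that of the methoxycarbonyl member by +1.5 kcal/mol: the difference goes from -2.4 kcal/mol to -2.9 kcal/mol, a change of 0.5 kcal/mol.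

For 365 pairs from 285 reactions of the class, by size, reaction energies shift by 1.7 kcal/mol in the median and differences change by 0.2 kcal/mol; eight in ten differences change by no more than 0.5 kcal/mol; for the 269 pairs that can be ranked in the gas phase, the ranking in the conductor-like model of toluene is the same in 262, reversed in none and too close to call in 7; this pair is part of that count.

In the case of one more pair from this class, the difference in the conductor-like model of toluene can be put equal to the one in the gas phase, a rule that is off by 0.5 kcal/mol or less eight times out of ten; the ranking is kept in 262 of 269 ranked pairs; single reaction energies are shifted at least twice as much, 1.7 kcal/mol against 0.2 kcal/mol in the median; the counts compare one setting with the other and give no verdict on the continuum model.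

For this pair the rule is off by 0.5 kcal/mol, a miss within the 0.5 kcal/mol that covers eight pairs in ten; and the methoxycarbonyl member keeps the lower reaction energy from the gas phase to the conductor-like model of toluene.

How often such an estimate holds was counted on some computed cases of the class; for further cases it may hold less often.

A basis as small as def2-SVP describes oxidised sulfur poorly. With the geometries unchanged, a better level, ωB97M-V/def2-TZVP, gives gas-phase reaction energies of +17.1 kcal/mol for the tert-butoxy member and +14.4 kcal/mol for the methoxycarbonyl member.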